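Exam question: which bonds change in `C[C:8](=O)[O:4]/[C:9](CO)=[CH:6]\C>>C[C:8](=O)[CH:6](C)[C:9](CO)=[O:4]`, and how is the barrier of this step to be stated? As drawn, O4 links the carbonyl carbon C8 of an acetyl group to the alkene carbon C9; C9 also bears a hydroxymethyl group, and its double-bond partner C6 bears a methyl group and one hydrogen. A carbon-carbon bond forms, a carbon-oxygen bond breaks, a carbon-oxygen single bond becomes a double bond and a carbon-carbon double bond becomes a single bond: this pattern the step shares with the other members of its class, steps that start from one molecule, all from a public data set, all recomputed at one level. For the class it counts which bonds change and which of them share an atom, nothing else in the molecule; no member has more than 10 non-hydrogen atoms. The reactant `C/[CH:6]=[C:9](/CO)[O:4][C:8](C)=O` is an enol ester whose reacting atoms lie in one chain, C8, O4, C9, C6. C6 and C8 stand at the two ends of that chain, and the new bond joins these ends: C6-C8 forms. C8-O4 breaks, which leaves O4 bonded to C9 alone. C9-O4 rises to a double bond and C6-C9 drops to a single bond. At the saddle point C6, C8, O4 and C9 form a ring of four atoms. The product `C[C:8](=O)[CH:6](C)[C:9](=[O:4])CO` is a diketone: C6 is now a saturated carbon that bears the acetyl group and stands between two ketone carbonyls, and C9 is a ketone carbon with O4 as its carbonyl oxygen. B3LYP-D3(BJ)/def2-SVP, gas phase, for energies, geometries and harmonic frequencies alike; in this class one molecule passes through the saddle point, and both barriers count from the minimum at the reactant end of the path. Zero-point energy is what a molecule's vibrations keep at absolute zero; a barrier takes in its change from starting point to saddle point. This step's barrier is 43.7 kcal/mol in electronic energy and 42.4 kcal/mol with zero-point energy: a correction of -1.3 kcal/mol. In the 79 steps counted for this class the median correction is -2.3 kcal/mol, four in five from -3.1 kcal/mol to -1.4 kcal/mol; this step's correction lies over that range. With 2.3 kcal/mol taken off, the electronic barrier met the barrier with zero-point energy within 0.9 kcal/mol in at least four of five counted steps; the same serves for a further step of the class. For this step the median correction gives 41.4 kcal/mol, the computed barrier 42.4 kcal/mol: a gap of 1.0 kcal/mol, outside the margin.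

How often such an estimate holds was counted on some computed cases of the class; for further cases it may hold less often.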